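I start with what is drawn. The reactant is `COCCOC=O`, with labels `CO[CH2:9][CH2:4][O:5][CH:7]=[O:6]`. C9 carries a methoxy group, the hydrogen H9 and the methylene carbon C4. C4 is bonded to the ester oxygen O5. O5 is bonded to the formyl carbon C7, and C7 bears the carbonyl oxygen O6. I count the chain H9, C9, C4, O5, C7, O6. Those are the reacting atoms, and at the transition state they form a ring of six atoms.

Now the products, `[CH2:4]=[CH:9]OC` and `[O:5]=[CH:7][OH:6]`. H9-O6 forms. H9-C9 breaks. C4-O5 breaks. C9-C4 rises to a double bond. O5-C7 rises to a double bond. C7-O6 drops to a single bond. The methoxy group stays on C9, at one end of the new double bond. H9 ends up as the acid hydrogen.

What would one expect from the structures alone? The forecaster pictured the carbonyl oxygen taking the hydrogen while the ester bond lets go, and it expected one saddle and a single stage. The forecaster reasoned that the methoxy group on C9 should support the developing double bond and any positive charge that builds up, though it was probably mistaken about the charge, which would build on C4 and feel mainly the methoxy group's inductive pull. It thought that formate should be a good leaving group. The forecaster argued that both effects should ease the climb, but that a carbon-oxygen bond and a carbon-hydrogen bond would have to give way at once, so the barrier should stay high. The forecaster reasoned that the hydrogen would have to leave carbon before it could be bonded to oxygen, so H9-C9 should change before H9-O6. It expected a late transition state.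

I fix my conventions before I walk the path. For the energies, barriers are counted from the minimum at the reactant end of the path; unless something else is named they are given in electronic energy, in the gas phase, at B3LYP-D3(BJ)/def2-SVP. For the bonds, the bond orders are of Wiberg's kind, in the IAO basis and the charges are IAO charges.

I stop on the way up and look at the three bonds that form or break. 25% into the stretch of the path in which the bonds change, the electronic energy at B3LYP-D3(BJ)/def2-SVP in the gas phase stands at 31.3 kcal/mol above the minimum at the reactant end of the path; H9-O6 is 1.73 Å long (bond order 0.06), H9-C9 is 1.10 Å long (0.84), C4-O5 is 1.80 Å long (0.75).

Next I want the top. Where does it lie? The transition state lies at 62% of the stretch of the path in which the bonds change. At that top the calculation finds a barrier in electronic energy above the minimum at the reactant end of the path at B3LYP-D3(BJ)/def2-SVP in the gas phase that comes to 50.0 kcal/mol. A second level on the same geometry gives a barrier in electronic energy above the minimum at the reactant end of the path at ωB97M-V/def2-TZVP//B3LYP-D3(BJ)/def2-SVP in the gas phase that comes to 54.7 kcal/mol. On the height, then: the blind forecast of 44.0 kcal/mol for the barrier in electronic energy above the minimum at the reactant end of the path at B3LYP-D3(BJ)/def2-SVP in the gas phase lies 6.0 kcal/mol under the calculated value.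

I move on to the product side. I look again at where H9 stands between C9 and O6, and at the length of C4-O5. 76% into the stretch of the path in which the bonds change, the electronic energy at B3LYP-D3(BJ)/def2-SVP in the gas phase stands at 42.0 kcal/mol above the minimum at the reactant end of the path; H9-O6 is 1.05 Å long (bond order 0.65), H9-C9 is 1.60 Å long (0.17), C4-O5 is 2.07 Å long (0.16).

How far along does each bond reach the midpoint of its change? C4-O5 reaches half of its change at 57% of the stretch of the path in which the bonds change. Then the two bonds to the hydrogen: H9-C9 reaches half of its change at 62% of that stretch, and H9-O6 reaches half of its change at 65% of that stretch.

Now the sequence. The blind forecast that H9-C9 would change before H9-O6 along the path stays open: the calculation does not settle it.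

As for the place of the saddle, the forecast that the transition state would be late does not hold: judged by how far the bond changes have come, the transition state is central.

The forecast that the path would run in one stage holds: the path runs in one stage.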